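In this case the groups on the reacting atoms can be read directly from the drawing, given here for the bromo member: `Br/[CH:1]=[CH:2]/[CH:3]=[CH2:6].C/[CH:4]=[CH:8]/C=O>>C[C@H:4]1[CH2:6][CH:3]=[CH:2][C@@H:1](Br)[C@@H:8]1C=O`. The carbon chain C1, C2, C3 and C6 is the diene, and its terminus C6 is a methylene end. In the partner `C/[CH:4]=[CH:8]/C=O`, C8 carries the formyl group and C4 carries the methyl group. All four members share this partner and this pattern of bonding. Two bonds form, C6-C4 and C1-C8, and a six-membered ring closes. C4-C8 drops to a single bond, C2-C1 and C3-C6 each drop to a single bond, and C3-C2 rises to a double bond.

The variation lies on C1, itself a reacting atom, and C1 bonds to the formyl-bearing C8. The members divide by the atom attached to C1. In the bromo member that atom is bromine, and in `C=C/C=C/SC` it is the sulfur of the methylthio group. A saturated carbon bearing three fluorines takes this place in `C=C/C=C/C(F)(F)F`. In `C=C/C=C/[N+](=O)[O-]` it is a nitrogen drawn with a positive formal charge, beside an oxygen drawn with a negative one.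

The forecaster reasoned that the aldehyde partner was electron-poor and that the barrier would depend mainly on how electron-rich the diene was. It reasoned that a donor on C1 would lower the barrier and that a withdrawing group would raise it. The forecaster judged the methylthio group the strongest donor of the set, and it expected the lowest barrier there. The bromo group should leave the diene roughly neutral, and that member should come second. The forecaster expected the nitro group to pull density out of the diene most severely and to give the highest barrier, and it expected the trifluoromethyl member just below that.

One convention serves for the energies that come next: unless the sentence names something else, read every energy as electronic energy at ωB97M-V/def2-TZVP on geometries from B3LYP-D3(BJ)/def2-SVP in the gas phase and every barrier as measured from the separated molecules. The members are compared by their exo transition states, and the endo ones are left out. On the sequence of barriers, the blind forecast that the barriers would rise in the order the methylthio member, the bromo member, the trifluoromethyl member and the nitro member holds as far as the calculation tells them apart: in rising order of the barrier in electronic energy above the separated molecules at ωB97M-V/def2-TZVP//B3LYP-D3(BJ)/def2-SVP in the gas phase: the methylthio member, 17.2 kcal/mol; the bromo member, 18.9 kcal/mol, and the nitro member, 18.9 kcal/mol, and the trifluoromethyl member, 19.5 kcal/mol, about the same. The spread across the four members comes to a range of 2.3 kcal/mol between the lowest and the highest value of the barrier in electronic energy above the separated molecules at ωB97M-V/def2-TZVP//B3LYP-D3(BJ)/def2-SVP in the gas phase in the series.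

Which other quantities change from member to member? The reaction energy comes up next. The calculation assigns a reaction energy for the bromo member of -42.2 kcal/mol in electronic energy between the separate, relaxed molecules of the two sides at ωB97M-V/def2-TZVP//B3LYP-D3(BJ)/def2-SVP in the gas phase. Beside that stands a reaction energy for the methylthio member of -40.0 kcal/mol in electronic energy between the separate, relaxed molecules of the two sides at ωB97M-V/def2-TZVP//B3LYP-D3(BJ)/def2-SVP in the gas phase. Next comes a reaction energy for the trifluoromethyl member of -43.0 kcal/mol in electronic energy between the separate, relaxed molecules of the two sides at ωB97M-V/def2-TZVP//B3LYP-D3(BJ)/def2-SVP in the gas phase. The same comparison supplies a reaction energy for the nitro member of -43.3 kcal/mol in electronic energy between the separate, relaxed molecules of the two sides at ωB97M-V/def2-TZVP//B3LYP-D3(BJ)/def2-SVP in the gas phase.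

For the bonds themselves one convention applies: the bond orders are of Wiberg's kind, in the IAO basis, at B3LYP-D3(BJ)/def2-SVP. How far have the two new bonds come at the saddle point? In the calculation, the transition state is early in all four members. For the bond at the substituted terminus, in rising order of the share of its change in bond order that C1-C8 has made at the transition state: the methylthio member, 18%; the bromo member, 25%, and the nitro member, 26%, and the trifluoromethyl member, 28%, about the same. At the methylene end, C6-C4 has made 50% of its change in bond order at the transition state of the methylthio member, and C6-C4 has made 47% of its change in bond order at the transition state of the bromo member. In the remaining pair, C6-C4 has made 45% of its change in bond order at the transition state of the trifluoromethyl member, and C6-C4 has made 44% of its change in bond order at the transition state of the nitro member.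

How evenly do the two bonds change? The optimised structures yield a synchronicity of 0.52 at the transition state of the methylthio member and a synchronicity of 0.69 at the transition state of the bromo member. Alongside these stand a synchronicity of 0.74 at the transition state of the nitro member and a synchronicity of 0.76 at the transition state of the trifluoromethyl member.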